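Picture somebody who has only the drawn structures, the list of changing bonds, the method and the question before them, and none of the computed numbers. What can you read off with them? Partner A is `[CH2:8]=[C:5]1CCCC[C:3]1=[CH2:4]`, which bears C3, C4, C5 and C8, and partner B is `C=C[CH:9]=[O:6]`, which bears O6 and C9. In partner A a six-membered carbocycle bears two neighbouring exocyclic methylene groups, C4 on C3 and C8 on C5. In partner B the aldehyde carbon C9 is double-bonded to O6 and also bears a vinyl group. In the product `C=C[C@@H:9]1[CH2:8][C:5]2=[C:3](CCCC2)[CH2:4][O:6]1` a new ring holds all six labelled atoms. C8-C9 forms and C4-O6 forms, C5-C3 rises to a double bond, and each of the three old double bonds has become single as drawn.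

How did the forecast run from there? The forecaster reasoned that the carbonyl carbon would be the electrophilic end of the aldehyde. It expected the two new bonds to differ at the saddle point, with the carbon-carbon contact the tighter one. The carbon-oxygen contact should be weaker and longer, the forecaster argued, because of the oxygen lone pairs and the polarity of the carbonyl group. On the barrier, the forecaster thought that the diene would pay no conformational price. It judged a carbonyl group to be a poorer partner than an activated alkene, and it expected the conjugated vinyl group to dull the carbonyl further. Bringing two molecules into one should add an entropic cost to the free energy, the forecaster reasoned. With forming bonds of middling length, it expected a saddle point midway between the two sides.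

Now follow the calculation, geometry to begin with. The path has a single stage, and the reacting atoms form a ring of six atoms at an endo saddle point with a single imaginary frequency of 521i cm-1. Where does the carbon-carbon contact stand? The optimised structure has C8-C9 at 2.08 Å at the transition state. The forecast of 2.05 Å for C8-C9 is 0.03 Å shorter than the calculated value and counts as a hit. And the contact to oxygen? There you find C4-O6 at 2.00 Å. On this second distance, the forecast of 2.35 Å for C4-O6 is 0.35 Å longer than the calculated value. The guess that the carbon-oxygen contact would be the longer of the two does not hold.

How far has the bonding come? A word on definitions before that: charges are IAO charges and bond orders are Wiberg bond orders in the IAO basis, at B3LYP-D3(BJ)/def2-SVP. C8-C9 stands at 45% of its change in bond order at the transition state, and C4-O6 stands at 38% of its change in bond order. On average the two forming bonds stand at 41% of their change in bond order. As for the place of the saddle point along the way, the blind forecast that the transition state would be central holds: the transition state is central.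

You may also ask which way the electrons go. Partner A has given up 0.23 e of charge at the transition state, and the gap from the HOMO of partner B to the LUMO of partner A at B3LYP-D3(BJ)/def2-SVP, 6.7 eV, is larger than the gap from the HOMO of partner A to the LUMO of partner B at B3LYP-D3(BJ)/def2-SVP, 4.4 eV.

That leaves the height of the climb. For the energies, the level is B3LYP-D3(BJ)/def2-TZVP//B3LYP-D3(BJ)/def2-SVP in the gas phase and the energies are given in free energy (harmonic, 1 atm), unless something else is named; a barrier is counted from the separated molecules. What does it cost to bend the two molecules into shape? The electronic distortion energy of partner B at B3LYP-D3(BJ)/def2-SVP in the gas phase, 12.5 kcal/mol, is smaller than that of partner A, 26.5 kcal/mol. Against this stands an electronic interaction energy of -19.9 kcal/mol between the two distorted partners at the transition state at B3LYP-D3(BJ)/def2-SVP in the gas phase. The product side comes out with a reaction energy in free energy (harmonic, 1 atm) between the separate, relaxed molecules of the two sides at B3LYP-D3(BJ)/def2-TZVP//B3LYP-D3(BJ)/def2-SVP in the gas phase that comes to -3.0 kcal/mol. For the climb itself the computation yields a barrier in free energy (harmonic, 1 atm) above the separated molecules at B3LYP-D3(BJ)/def2-TZVP//B3LYP-D3(BJ)/def2-SVP in the gas phase that comes to 36.8 kcal/mol. The blind forecast of 30.0 kcal/mol for the barrier in free energy (harmonic, 1 atm) above the separated molecules at B3LYP-D3(BJ)/def2-TZVP//B3LYP-D3(BJ)/def2-SVP in the gas phase lies 6.8 kcal/mol under the calculated value. For steps of this kind the more reliable ωB97M-V/def2-TZVP puts the reaction energy about 8 kcal/mol lower than B3LYP-D3(BJ)/def2-TZVP does, which would make it about -11 kcal/mol in free energy for this step.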